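Here is what sits on the reacting atoms in `C[CH:6]=[N+:5]=[N-:7].COC(OC)[C:4](C)=[CH2:1]>>COC(OC)[C@@:4]1(C)[C@@H:6](C)[N:5]=[N:7][CH2:1]1`. On the left-hand molecule with the nitrogens, C6 carries a methyl group and a hydrogen, and it is bonded to N5, with N7 at the end of the chain. On the other molecule, C4 carries a methyl group and a dimethoxymethyl group and has no hydrogen, while C1, at the other end of the double bond, carries two hydrogens.

The step drawn here, read from left to right, is a 1,3-dipolar cycloaddition of a diazo compound to an alkene.

Two bonds must form: C6-C4 and N7-C1. C6-N5 drops to a single bond, and C4-C1 drops to a single bond. The drawn product is a five-membered ring of C4, C6, N5, N7 and C1, and the dimethoxymethyl group ends up on a ring carbon.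

As someone who has to decide whether to try a reaction, I have three questions. How high is the barrier to this step? How much energy does the step give back? And how far do those two numbers differ from one level to the next?

The saddle point and the minima on both sides were optimised at B3LYP-D3(BJ)/def2-SVP, and every other level here is a single point on those structures.

The setting, unless another is named: electronic energy, B3LYP-D3(BJ)/def2-SVP, the gas phase, with a barrier measured from the separated molecules.

Here the calculation has an 11.2 kcal/mol barrier at B3LYP-D3(BJ)/def2-SVP in the gas phase, in electronic energy, above the separated molecules. For the whole step it has a -33.0 kcal/mol reaction energy at B3LYP-D3(BJ)/def2-SVP in the gas phase, in electronic energy, between the separate, relaxed molecules of the two sides.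

Now change only the basis set. The step then carries a 14.3 kcal/mol barrier at B3LYP-D3(BJ)/def2-TZVP//B3LYP-D3(BJ)/def2-SVP in the gas phase, in electronic energy, above the separated molecules. Its energy balance comes to a -27.9 kcal/mol reaction energy at B3LYP-D3(BJ)/def2-TZVP//B3LYP-D3(BJ)/def2-SVP in the gas phase, in electronic energy, between the separate, relaxed molecules of the two sides. From B3LYP-D3(BJ)/def2-SVP to B3LYP-D3(BJ)/def2-TZVP//B3LYP-D3(BJ)/def2-SVP the barrier, counted from the separated molecules, rises by 3.1 kcal/mol; both barriers are in electronic energy in the gas phase.

Next comes another functional, on the basis set of the starting level. The single point delivers an 11.0 kcal/mol barrier at PBE0-D3(BJ)/def2-SVP//B3LYP-D3(BJ)/def2-SVP in the gas phase, in electronic energy, above the separated molecules. The balance for the step is a -41.0 kcal/mol reaction energy at PBE0-D3(BJ)/def2-SVP//B3LYP-D3(BJ)/def2-SVP in the gas phase, in electronic energy, between the separate, relaxed molecules of the two sides. From B3LYP-D3(BJ)/def2-SVP to PBE0-D3(BJ)/def2-SVP//B3LYP-D3(BJ)/def2-SVP the barrier, counted from the separated molecules, moves by 0.2 kcal/mol: the two values count as about the same; both barriers are in electronic energy in the gas phase.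

A third functional gets both basis sets in turn. With the basis set of the starting level, the step needs a 14.2 kcal/mol barrier at ωB97X-D/def2-SVP//B3LYP-D3(BJ)/def2-SVP in the gas phase, in electronic energy, above the separated molecules, and its balance is a -40.6 kcal/mol reaction energy at ωB97X-D/def2-SVP//B3LYP-D3(BJ)/def2-SVP in the gas phase, in electronic energy, between the separate, relaxed molecules of the two sides. From B3LYP-D3(BJ)/def2-SVP to ωB97X-D/def2-SVP//B3LYP-D3(BJ)/def2-SVP the barrier, counted from the separated molecules, rises by 3.0 kcal/mol; both barriers are in electronic energy in the gas phase. With the other basis set, the calculation has a 17.1 kcal/mol barrier at ωB97X-D/def2-TZVP//B3LYP-D3(BJ)/def2-SVP in the gas phase, in electronic energy, above the separated molecules. The balance there is a -36.2 kcal/mol reaction energy at ωB97X-D/def2-TZVP//B3LYP-D3(BJ)/def2-SVP in the gas phase, in electronic energy, between the separate, relaxed molecules of the two sides. From B3LYP-D3(BJ)/def2-SVP to ωB97X-D/def2-TZVP//B3LYP-D3(BJ)/def2-SVP the barrier, counted from the separated molecules, rises by 5.9 kcal/mol; both barriers are in electronic energy in the gas phase.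

The final level pairs a fourth functional with that same basis set. It delivers a 15.1 kcal/mol barrier at ωB97M-V/def2-TZVP//B3LYP-D3(BJ)/def2-SVP in the gas phase, in electronic energy, above the separated molecules, and for the whole step a -38.8 kcal/mol reaction energy at ωB97M-V/def2-TZVP//B3LYP-D3(BJ)/def2-SVP in the gas phase, in electronic energy, between the separate, relaxed molecules of the two sides. From B3LYP-D3(BJ)/def2-SVP to ωB97M-V/def2-TZVP//B3LYP-D3(BJ)/def2-SVP the barrier, counted from the separated molecules, rises by 3.9 kcal/mol; both barriers are in electronic energy in the gas phase.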